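`C[C:1]#[N+][CH-:5]/[C:4](C)=[C:8](/C=O)[CH3:9]`

A: The bonds to settle are H9-C1, which forms, and H9-C9, which breaks, in the reaction as drawn: `C[C:1]#[N+][CH-:5]/[C:4](C)=[C:8](/C=O)[CH3:9]>>C/[CH:1]=N/[CH:5]=[C:4](/C)[C:8](C=O)=[CH2:9]`.

B: Which atoms carry them in the reactant?

A: C9 is a methyl carbon on C8, and C1 carries a methyl group of its own and the triple bond to nitrogen. In the product, C9-C8 rises to a double bond, C4-C5 rises to a double bond, C8-C4 drops to a single bond, and the triple bond from C1 to nitrogen drops to a double bond.

A: As drawn, from left to right, this step is a [1,6] shift of hydrogen from a methyl group, cis to the dipole on the far carbon of the vinyl group, to the nitrile carbon of a C-vinyl nitrile ylide, giving a 2-azatriene.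

B: How high is the saddle point on the way there? And how many values does one saddle point give once the kind of energy changes?

A: For the energies, here the level is ωB97M-V/def2-TZVP//B3LYP-D3(BJ)/def2-SVP in the gas phase, energies are told in electronic energy and a barrier is measured from the minimum at the reactant end of the path, save where something else is named. The calculation finds a 12.6 kcal/mol barrier at ωB97M-V/def2-TZVP//B3LYP-D3(BJ)/def2-SVP in the gas phase, in electronic energy, above the minimum at the reactant end of the path.

B: What happens when zero-point energy comes in?

A: The step then has a 10.5 kcal/mol barrier at ωB97M-V/def2-TZVP//B3LYP-D3(BJ)/def2-SVP in the gas phase, in electronic energy with zero-point energy, above the minimum at the reactant end of the path.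

B: And in enthalpy?

A: Going from electronic energy to enthalpy at B3LYP-D3(BJ)/def2-SVP in the gas phase lowers the barrier, counted from the minimum at the reactant end of the path, by 3.1 kcal/mol.

B: Where does the free energy stand?

A: With harmonic vibrations, the step has a 12.7 kcal/mol barrier at ωB97M-V/def2-TZVP//B3LYP-D3(BJ)/def2-SVP in the gas phase, in free energy (harmonic, 1 atm), above the minimum at the reactant end of the path. Going from electronic energy to free energy (harmonic, 1 atm) at B3LYP-D3(BJ)/def2-SVP in the gas phase moves the barrier, counted from the minimum at the reactant end of the path, by 0.1 kcal/mol: the two values count as about the same.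

B: What does the treatment of low modes after Grimme do to the vibrations?

A: It places the entropy of each vibration between that of a harmonic oscillator and that of a free rotor, with the softer vibrations nearer the rotor, while zero-point energy and enthalpy stay harmonic. Treated that way, the step has an 11.7 kcal/mol barrier at ωB97M-V/def2-TZVP//B3LYP-D3(BJ)/def2-SVP in the gas phase, in free energy (low modes after Grimme, 1 atm), above the minimum at the reactant end of the path.

B: Now the standard state. What comes out when it changes?

A: The harmonic treatment gives a 12.7 kcal/mol barrier at ωB97M-V/def2-TZVP//B3LYP-D3(BJ)/def2-SVP in the gas phase, in free energy (harmonic, 1 M), above the minimum at the reactant end of the path. The treatment of low modes gives an 11.7 kcal/mol barrier at ωB97M-V/def2-TZVP//B3LYP-D3(BJ)/def2-SVP in the gas phase, in free energy (low modes after Grimme, 1 M), above the minimum at the reactant end of the path.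

B: Where does the step lead?

A: The step shows a -13.2 kcal/mol reaction energy at B3LYP-D3(BJ)/def2-SVP in the gas phase, in electronic energy, between the minima at the two ends of the path. It also shows a -21.4 kcal/mol reaction energy at ωB97M-V/def2-TZVP//B3LYP-D3(BJ)/def2-SVP in the gas phase, in electronic energy, between the minima at the two ends of the path.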